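`C[N-:1][N+:9]#[C:8]C(F)(F)F.C[C:2](C=O)=[CH2:5]`

Two bonds have to form, C8-C2 and N1-C5. None of the bonds breaks outright: C8-N9 drops to a double bond, and C2-C5 drops to a single bond. The first partner, `C[N-:1][N+:9]#[C:8]C(F)(F)F`, has a methyl group on N1, which carries the formal negative charge, while N9 carries the formal positive charge and C8 bears the trifluoromethyl group. In the second partner, `[CH2:5]=[C:2](C)C=O`, C5 is a methylene end and C2 bears a methyl group and a formyl group. The product, `C[N:1]1[CH2:5][C@:2](C)(C=O)[C:8](C(F)(F)F)=[N:9]1`, has no formal charges, and its five-membered ring runs through N1, N9, C8, C2 and C5. C2 now carries four different groups.

As drawn, from left to right, this step is a 1,3-dipolar cycloaddition of a nitrile imine to an alkene.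

In the transition state the formyl group is s-cis to the C2-C5 double bond, and the reacting atoms form a ring of five atoms. This saddle point and the minima on both sides were optimised at B3LYP-D3(BJ)/def2-SVP in the gas phase, and every other level enters as a single point on those structures. How high does the saddle point stand above the two molecules? How far does that barrier differ from level to level? And what energy separates the ring from the two open reactants?

For the energies that now enter, barriers are counted from the separated molecules; unless something else is named they are given in electronic energy, in the gas phase, at B3LYP-D3(BJ)/def2-SVP. The calculation gives the step a 1.4 kcal/mol barrier in electronic energy above the separated molecules at B3LYP-D3(BJ)/def2-SVP in the gas phase. On the way to the saddle point the two molecules pass through a complex, and this minimum carries a 7.0 kcal/mol barrier in electronic energy above the complex of the two partners at B3LYP-D3(BJ)/def2-SVP in the gas phase. Counted from the complex of the two partners the barrier in electronic energy at B3LYP-D3(BJ)/def2-SVP in the gas phase is 5.6 kcal/mol higher than counted from the separated molecules. The depth of the complex is no sharp number here: in a double-zeta basis close partners borrow each other's basis functions, and that lowers both the complex and the transition state by a few kcal/mol against the separated molecules.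

The single points start from the structures optimised above, and a change of basis set comes first. With that change, the step has a 5.9 kcal/mol barrier in electronic energy above the separated molecules at B3LYP-D3(BJ)/def2-TZVP//B3LYP-D3(BJ)/def2-SVP in the gas phase. A change of functional comes next, and the saddle point then carries an 8.4 kcal/mol barrier in electronic energy above the separated molecules at ωB97X-D/def2-TZVP//B3LYP-D3(BJ)/def2-SVP in the gas phase.

Now the energy of the whole step, from the two open reactants to the ring. The optimised minima give a reaction energy of -64.9 kcal/mol in electronic energy between the separate, relaxed molecules of the two sides at B3LYP-D3(BJ)/def2-SVP in the gas phase. The first single point yields a reaction energy of -55.2 kcal/mol in electronic energy between the separate, relaxed molecules of the two sides at B3LYP-D3(BJ)/def2-TZVP//B3LYP-D3(BJ)/def2-SVP in the gas phase. The second single point yields a reaction energy of -64.8 kcal/mol in electronic energy between the separate, relaxed molecules of the two sides at ωB97X-D/def2-TZVP//B3LYP-D3(BJ)/def2-SVP in the gas phase.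

There remain the shifts of the barrier against the level of the optimisation, taken in the same order. Going from B3LYP-D3(BJ)/def2-SVP to B3LYP-D3(BJ)/def2-TZVP//B3LYP-D3(BJ)/def2-SVP, in electronic energy in the gas phase, raises the barrier, counted from the separated molecules, by 4.5 kcal/mol. For the second single point, going from B3LYP-D3(BJ)/def2-SVP to ωB97X-D/def2-TZVP//B3LYP-D3(BJ)/def2-SVP, in electronic energy in the gas phase, raises the barrier, counted from the separated molecules, by 7.0 kcal/mol.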